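In `C[C:2](=O)[NH:6]/[C:4](N)=[C:9](\C)O>>C[C:2](=O)[C:4]1(N)[C:9](C)(O)[NH:6]1` the bonds to be made are C4-C2 and N6-C9, and the bond to be broken is N6-C2. Sorted by what happens to the bonds, this step stands with steps that start from one molecule, from two public data sets, recomputed alike, in which likewise a carbon-carbon bond forms, a carbon-nitrogen bond forms, a carbon-nitrogen bond breaks and a carbon-carbon double bond becomes a single bond. In the steps of one class the same bonds change and the same ones share an atom; the members have at most 10 non-hydrogen atoms. The reactant is an open-chain amide with a carbon-carbon double bond on its nitrogen. The carbonyl carbon C2 carries a methyl group and the carbonyl oxygen, and it is bonded to N6, which bears one hydrogen. N6 is also bonded to C4, one end of the double bond between C4 and C9. C4 bears an amino group, and C9 at the other end bears a methyl group and a hydroxyl group. C2 and C4 share the neighbour N6, and N6 and C9 share the neighbour C4, so each new bond joins atoms that already share a neighbour. The acetyl group, C2 with its methyl group and oxygen, leaves N6 for C4, and C4-C9 drops to a single bond. The product is an aziridine, a three-membered ring of N6, C4 and C9. In it C4 bears the amino group and the acetyl group, C9 bears the methyl group and the hydroxyl group, and N6 bears its hydrogen. The geometries come from B3LYP-D3(BJ)/def2-SVP; the barriers, electronic energies in the gas phase, count from the minimum at the reactant end of the path. Between B3LYP/def2-SVP and B3LYP-D3(BJ)/def2-SVP this step's barrier moves by -1.0 kcal/mol: from 85.2 kcal/mol to 84.2 kcal/mol. The 182 steps of its class computed alike show -0.7 kcal/mol in the median for that change, eight of ten between -1.8 kcal/mol and +0.2 kcal/mol: this step lies inside that span. A median move of -0.7 kcal/mol is less than the scatter around it: the allowance counts for more than the median; the barrier at B3LYP-D3(BJ)/def2-SVP of a next step computed alike is estimated by its barrier at B3LYP/def2-SVP with the class's median added, give or take 1.1 kcal/mol: it held in eight of ten or more of these steps. This step's own barriers, 85.2 kcal/mol at B3LYP/def2-SVP and 84.2 kcal/mol at B3LYP-D3(BJ)/def2-SVP, differ by 1.0 kcal/mol; with the median added the sum reads 84.5 kcal/mol and misses by 0.3 kcal/mol: within the allowance. This step is one of the 182 steps counted.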